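In the reaction `C[C@@:4]12[N:10]=[N:6][C@@H:9]([N:5]=[N:2]1)[C:11](C)=[CH:7]2>>C[c:4]1[n:10][n:6][cH:9][c:11](C)[cH:7]1.[N:5]#[N:2]`, the reacting carbons C4 and C9 are the two bridgeheads of the reactant: C4 carries a methyl group and C9 a hydrogen atom, while C11, next to C9, bears the second methyl group and C7, next to C4, bears a hydrogen atom. As drawn, from left to right, this step is a retro-Diels-Alder loss of dinitrogen from the bicyclic adduct of an azine and an alkyne. Three two-atom bridges span C4 and C9 in the reactant, and each bridge holds one double bond: between N6 and N10, between N2 and N5, and between C7 and C11. The product side holds two molecules. One is the six-membered ring `C[c:11]1[cH:9][n:6][n:10][c:4](C)[cH:7]1`, with C4, N10, N6, C9, C11 and C7 in that order round the ring. The other is dinitrogen, `[N:5]#[N:2]`, made of N2 and N5. The bonds C4-N2 and N5-C9 break. The product side holds no bond between atoms that stand apart in the reactant. N2-N5 is a double bond in the reactant and the triple bond of dinitrogen on the product side. C4 is bonded to four non-hydrogen atoms in the reactant and to three in the product; for C9 these counts are three and two. Electronic energies in the gas phase are used throughout; each reaction energy is taken between the separate, relaxed molecules of the two sides; the two levels differ in how the energy is computed, not in the structures: the geometries are those of B3LYP-D3(BJ)/def2-SVP. The reaction energy of this step is -64.3 kcal/mol at B3LYP/def2-SVP, -59.3 kcal/mol at B3LYP-D3(BJ)/def2-SVP; that is a shift of +5.0 kcal/mol. For this class (54 counted steps), the shift has a median of +5.2 kcal/mol, eight of ten from +5.0 kcal/mol to +5.4 kcal/mol; this step is among those counted and lies at the lower end of that span. For a further step in this class, the estimate of the reaction energy at B3LYP-D3(BJ)/def2-SVP is the value at B3LYP/def2-SVP plus 5.2 kcal/mol, give or take 0.2 kcal/mol, as far as that span reaches from the median; such a margin covers the move from one level to the other and says nothing of the error left at the second. For this step the rule yields -64.3 kcal/mol plus 5.2 kcal/mol, that is -59.1 kcal/mol, where B3LYP-D3(BJ)/def2-SVP gives -59.3 kcal/mol; the difference, 0.2 kcal/mol, is inside the margin; taken over unchanged, the value at B3LYP/def2-SVP would lie 5.0 kcal/mol from the one at B3LYP-D3(BJ)/def2-SVP.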